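`C=C/[CH:7]=[N+:5](/C)[O-:8].C[C:2](C)=[CH:9][N+](=O)[O-]`

One partner has C7 carrying a vinyl group and double-bonded to N5, and N5 carries a methyl group and O8, with a formal plus on N5 and a formal minus on O8. In the other partner, C2 carries two methyl groups and is double-bonded to C9, and C9 carries the nitro group and one hydrogen. The step as drawn: `C=C/[CH:7]=[N+:5](/C)[O-:8].C[C:2](C)=[CH:9][N+](=O)[O-]>>C=C[C@@H:7]1[N:5](C)[O:8][C:2](C)(C)[C@H:9]1[N+](=O)[O-]`. As drawn, from left to right, this step is a 1,3-dipolar cycloaddition of a nitrone to an alkene. Reading the product, C7-C9 forms and O8-C2 forms, and these two new bonds close a five-membered ring of C7, N5, O8, C2 and C9. C7-N5 drops to a single bond, and so does C9-C2.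

Before any energy, here is what one would expect from these structures. The forecaster reasoned that C7 would attach to C9, mistaking C7 for the nucleophilic end, which in a nitrone is the oxygen. The vinyl group should stabilize a partial charge developing at C7. The forecaster argued that the two methyl groups on C2 would hinder the approach of O8 and add torsional cost. That cost would raise the barrier above that of a partner lacking the methyl groups. The forecaster thought that trading two pi bonds for two sigma bonds would set the reaction energy. It reasoned that the nitro group would lose conjugation with the former alkene, and that the nitrone would lose conjugation with the vinyl group. It concluded that the step would stay clearly exothermic in electronic energy.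

Now the energies, with one convention to keep in mind. Energies are given in electronic energy at ωB97M-V/def2-TZVP//B3LYP-D3(BJ)/def2-SVP in the gas phase and a barrier is counted from the separated molecules, unless something else is named. Anchor for everything below: the calculation finds a barrier that comes to 8.7 kcal/mol above the separated molecules, in electronic energy at ωB97M-V/def2-TZVP//B3LYP-D3(BJ)/def2-SVP in the gas phase. The blind forecast of 15.5 kcal/mol for the barrier in electronic energy above the separated molecules at ωB97M-V/def2-TZVP//B3LYP-D3(BJ)/def2-SVP in the gas phase came out 6.8 kcal/mol too high.

Next, walk through the kinds of energy. Zero-point energy is the vibrational energy that a molecule keeps even at absolute zero. With zero-point energy included, the saddle point stands at a barrier that comes to 10.0 kcal/mol above the separated molecules, in electronic energy with zero-point energy at ωB97M-V/def2-TZVP//B3LYP-D3(BJ)/def2-SVP in the gas phase. At B3LYP-D3(BJ)/def2-SVP in the gas phase, electronic energy with zero-point energy in place of electronic energy raises the barrier, counted from the separated molecules, by 1.3 kcal/mol. Enthalpy puts the saddle point at a barrier that comes to 9.4 kcal/mol above the separated molecules, in enthalpy at ωB97M-V/def2-TZVP//B3LYP-D3(BJ)/def2-SVP in the gas phase. At B3LYP-D3(BJ)/def2-SVP in the gas phase, enthalpy in place of electronic energy moves the barrier, counted from the separated molecules, by 0.7 kcal/mol: the two values count as about the same. The harmonic treatment of free energy gives a barrier that comes to 23.8 kcal/mol above the separated molecules, in free energy (harmonic, 1 atm) at ωB97M-V/def2-TZVP//B3LYP-D3(BJ)/def2-SVP in the gas phase. At B3LYP-D3(BJ)/def2-SVP in the gas phase, free energy (harmonic, 1 atm) in place of electronic energy raises the barrier, counted from the separated molecules, by 15.1 kcal/mol. The Grimme treatment of the low modes gives a barrier that comes to 24.1 kcal/mol above the separated molecules, in free energy (low modes after Grimme, 1 atm) at ωB97M-V/def2-TZVP//B3LYP-D3(BJ)/def2-SVP in the gas phase. The standard state is the last thing to vary. The harmonic treatment then gives a barrier that comes to 21.9 kcal/mol above the separated molecules, in free energy (harmonic, 1 M) at ωB97M-V/def2-TZVP//B3LYP-D3(BJ)/def2-SVP in the gas phase. The Grimme treatment then gives a barrier that comes to 22.2 kcal/mol above the separated molecules, in free energy (low modes after Grimme, 1 M) at ωB97M-V/def2-TZVP//B3LYP-D3(BJ)/def2-SVP in the gas phase.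

Every barrier up to here counts from the separated molecules. The minimum at the reactant end of the path is the complex of the two partners, and it offers a second starting point. From there the calculation shows a barrier that comes to 18.5 kcal/mol above the complex of the two partners, in electronic energy at ωB97M-V/def2-TZVP//B3LYP-D3(BJ)/def2-SVP in the gas phase. The Grimme treatment from this zero gives a barrier that comes to 20.6 kcal/mol above the complex of the two partners, in free energy (low modes after Grimme, 1 atm) at ωB97M-V/def2-TZVP//B3LYP-D3(BJ)/def2-SVP in the gas phase. Counted from the complex of the two partners the barrier in electronic energy at B3LYP-D3(BJ)/def2-SVP in the gas phase is 12.9 kcal/mol higher than counted from the separated molecules. The depth of the complex is no sharp number here: in a double-zeta basis close partners borrow each other's basis functions, and that lowers both the complex and the transition state by a few kcal/mol against the separated molecules.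

Last, where the step leads. The path ends with a reaction energy of -19.0 kcal/mol between the minima at the two ends of the path, in electronic energy at ωB97M-V/def2-TZVP//B3LYP-D3(BJ)/def2-SVP in the gas phase. The calculation also has a reaction energy of -8.7 kcal/mol between the minima at the two ends of the path, in electronic energy at B3LYP-D3(BJ)/def2-SVP in the gas phase. The two sides show a reaction energy of -33.6 kcal/mol between the separate, relaxed molecules of the two sides, in electronic energy at ωB97M-V/def2-TZVP//B3LYP-D3(BJ)/def2-SVP in the gas phase. The blind forecast of -22.0 kcal/mol for the reaction energy in electronic energy between the separate, relaxed molecules of the two sides at ωB97M-V/def2-TZVP//B3LYP-D3(BJ)/def2-SVP in the gas phase came out 11.6 kcal/mol too high.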